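`C[C:7](C)=[C:2](N)[N+:5]#[C:6][O-]`

Four atoms make up the ring in which the bonds change at the saddle point: C7, C2, N5 and C6. The starting material `C[C:7](C)=[C:2](N)[N+:5]#[C:6][O-]` is an open chain. C7 carries two methyl groups and is doubly bonded to C2. C2 bears the amino group and is tied to N5, which is drawn with a positive charge and a triple bond to C6. C6 holds the oxygen, drawn with a negative charge.

The product is `C[C:7]1(C)[C:6](=O)[N:5]=[C:2]1N`. To get there, C7-C6 forms as the one new bond, and so a ring closes. In the drawn structures C2-C7 drops to a single bond. C2-N5 rises to a double bond. N5-C6 drops to a single bond, and the oxygen on C6 ends as a carbonyl oxygen. The formal charges of the open chain are gone in the product as drawn.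

For somebody who wants to use a barrier from a paper, the questions are plain ones. How high is the climb to this saddle point? How much does that number move when the same structures are scored at another level? Is the closed ring above or below the open chain?

A word on conventions comes next: what follows is electronic energy at B3LYP-D3(BJ)/def2-SVP in the gas phase wherever nothing else is named, with each barrier counted from the minimum at the reactant end of the path. The saddle point and both minima were optimised at B3LYP-D3(BJ)/def2-SVP, and the other two levels are single points on those structures.

Now the shifts, one level after the other. For the barrier, set against B3LYP-D3(BJ)/def2-SVP, M06-2X/def2-TZVP//B3LYP-D3(BJ)/def2-SVP moves the barrier, counted from the minimum at the reactant end of the path, by 0.4 kcal/mol, which counts as about the same, both in electronic energy in the gas phase. Going on to the third level, set against B3LYP-D3(BJ)/def2-SVP, ωB97M-V/def2-TZVP//B3LYP-D3(BJ)/def2-SVP lowers the barrier, counted from the minimum at the reactant end of the path, by 3.2 kcal/mol, both in electronic energy in the gas phase.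

Then the barriers themselves: with the saddle point and the minima on both sides kept as optimised at B3LYP-D3(BJ)/def2-SVP, the barrier in electronic energy above the minimum at the reactant end of the path in the gas phase comes to 30.5 kcal/mol at B3LYP-D3(BJ)/def2-SVP, 30.2 kcal/mol at M06-2X/def2-TZVP and 27.3 kcal/mol at ωB97M-V/def2-TZVP.

That leaves the two ends of the path. At the geometry's own level the calculation gives a reaction energy of 5.7 kcal/mol in electronic energy between the minima at the two ends of the path at B3LYP-D3(BJ)/def2-SVP in the gas phase. The second level in the row gives a reaction energy of 3.0 kcal/mol in electronic energy between the minima at the two ends of the path at M06-2X/def2-TZVP//B3LYP-D3(BJ)/def2-SVP in the gas phase. From the third comes a reaction energy of -1.1 kcal/mol in electronic energy between the minima at the two ends of the path at ωB97M-V/def2-TZVP//B3LYP-D3(BJ)/def2-SVP in the gas phase.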